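`O=[C:2]([N:3]=[N+:1]=[N-:5])[c:8]1ccc(C(F)(F)F)cc1`

Three groups sit on the carbonyl carbon C2 of the reactant: the carbonyl oxygen, the azide chain through N3, and the aromatic ring through C8. The azide chain runs N3, N1, N5, with the formal positive charge on N1 and the formal negative charge on N5. C8 is a ring carbon, and the trifluoromethyl group stands on the ring carbon opposite it. The ring has six carbons. Neither C2 nor any atom of the azide chain carries a hydrogen. The reaction as drawn is `O=[C:2]([N:3]=[N+:1]=[N-:5])[c:8]1ccc(C(F)(F)F)cc1>>[N:5]#[N:1].O=[C:2]=[N:3][c:8]1ccc(C(F)(F)F)cc1`. The step drawn here, read from left to right, is a Curtius rearrangement.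

Two bonds break in this step: C8-C2, which joins the ring to the carbonyl carbon, and N3-N1, which joins N3 to the outer two nitrogens of the chain. One bond forms, C8-N3, and it places the ring on the nitrogen that is bound to C2. The ring and its trifluoromethyl group are otherwise the same on both sides of the arrow, and the carbonyl oxygen stays on C2. N1 and N5 depart as a separate molecule, dinitrogen, and N1-N5, drawn as a double bond in the reactant, is drawn as a triple bond in the product. C2-N3 rises to a double bond. C2 now bears two double bonds, one to oxygen and one to N3, and N3 now bears C2 and C8. Both products are drawn free of formal charges.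

The geometries come from B3LYP-D3(BJ)/def2-SVP; the barriers, electronic energies in the gas phase, count from the reactant at its lowest located minimum. 40.7 kcal/mol at B3LYP/def2-SVP, 41.1 kcal/mol at B3LYP-D3(BJ)/def2-SVP: this step's barrier moves by +0.4 kcal/mol between the two. The class's own record, 211 steps computed alike: a median move of +0.3 kcal/mol, eight of ten from -0.2 kcal/mol to +0.6 kcal/mol: this step lies inside that span. A small median move, +0.3 kcal/mol: what counts on a next step of this class computed alike is the allowance, 0.5 kcal/mol around the barrier at B3LYP/def2-SVP with the median added: it held in eight of ten or more of these steps. For this step the sum is 41.0 kcal/mol and the barrier at B3LYP-D3(BJ)/def2-SVP 41.1 kcal/mol: 0.1 kcal/mol apart, within the allowance; without the median added the miss is 0.4 kcal/mol; this step is itself among the 211 steps counted. On the same geometries the more reliable ωB97M-V/def2-TZVP gives this step a barrier of 31.8 kcal/mol.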